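Student: How close can somebody come to the barrier and the transition-state geometry of this rearrangement just by looking at the two structures?

Let me walk you through one attempt. The forecaster pictured the step, on seeing the structures, as one skeletal rearrangement in which an alkynyl shift and a ring closure would go hand in hand. Here is what it had in front of it. The reactant is `C#[C:2][C:7](=O)/[C:9](O)=[CH:4]/C` and the product is `C#[C:2][C@:9]1(O)[C:7](=O)[C@H:4]1C`. In the open chain the ethynyl carbon C2 is bonded to the carbonyl carbon C7, and C7 is bonded to C9, which carries the hydroxyl group and is doubly bonded to C4. In the product C9, C7 and C4 make up a three-membered ring, and C2 sits on C9. Reading one drawing against the other, C9-C2 forms, C7-C4 forms, C7-C2 breaks, and C9-C4 drops to a single bond.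

On the energy, the forecaster reasoned that an alkynyl group should migrate with some ease, because its linear pi system could bridge two carbons. It thought that the hydroxyl group on C9 would help with positive character growing at that carbon. Against this, the forecaster argued that the small-ring ketone should lie above the conjugated open chain in energy. It expected a further cost from reorganising three centres at once with no surrounding medium to support separated charge. From these points the forecaster concluded that the climb would be a hard one.

On the geometry, the forecaster reasoned that an energetically costly product should lend its look to the transition state. The ring bond was expected to be largely made there, and the bond from C7 to the migrating carbon was expected to be strongly stretched. With the ring mostly closed, the forecaster judged that the transition state would come late.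

Now to what the calculation gives, beginning with the geometry. The reacting atoms C2, C7, C9 and C4 form a ring of four atoms at the saddle point. The ring-closing bond is the natural place to start, and the optimised structure has C7-C4 measuring 1.68 Å at the transition state. The forecast of 1.85 Å for C7-C4 came out 0.17 Å too long. The departing bond comes next, and here we find C7-C2 measuring 1.57 Å, set against C7-C2 measuring 1.45 Å at the reactant end of the path. For this distance, the blind forecast of 2.05 Å for C7-C2 at the transition state came out 0.48 Å too long.

Lengths are one measure of progress, and bond orders are another. A word on definitions: charges are IAO charges and bond orders are Wiberg bond orders in the IAO basis, at B3LYP-D3(BJ)/def2-SVP. By that measure, C7-C4 has covered 66% of the way to its product bond order at the transition state, and C7-C2 has covered 30% of the way to its product bond order. For the bond to the new home of the alkynyl group, C9-C2 has covered 38% of the way to its product bond order. Over the whole set, on average the three forming and breaking bonds stand at 45% of their change in bond order. As to where the saddle point lies on the path: the blind forecast that the transition state would be late does not hold: the transition state is central.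

That leaves the height of the climb. For the convention, the level is ωB97M-V/def2-TZVP//B3LYP-D3(BJ)/def2-SVP in the gas phase and the energies are given in electronic energy, unless something else is named; a barrier is counted from the minimum at the reactant end of the path. The product side is reached with a 32.7 kcal/mol reaction energy in electronic energy between the minima at the two ends of the path at ωB97M-V/def2-TZVP//B3LYP-D3(BJ)/def2-SVP in the gas phase. The saddle point itself stands at a barrier of 96.8 kcal/mol in electronic energy above the minimum at the reactant end of the path at ωB97M-V/def2-TZVP//B3LYP-D3(BJ)/def2-SVP in the gas phase. Set beside that number, the blind forecast of 45.0 kcal/mol for the barrier in electronic energy above the minimum at the reactant end of the path at ωB97M-V/def2-TZVP//B3LYP-D3(BJ)/def2-SVP in the gas phase came out 51.8 kcal/mol too low.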